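Let us start with what is drawn. In `C[N-:2][N+:1]#[C:9]C(F)(F)F` the carbon C9 carries a trifluoromethyl group, N1 sits between C9 and N2, and N2 bears a methyl group and the formal negative charge, with the positive one on N1. In `COC[C:7]#[CH:8]` the alkyne carbon C7 carries the methoxymethyl group, while C8 carries only a hydrogen. The product `COC[c:7]1[c:9](C(F)(F)F)[n:1][n:2](C)[cH:8]1` is a ring of five atoms as drawn. To get there, C9-C7 forms and N2-C8 forms, and the reacting atoms make a ring of five atoms at the transition state.

So we have one saddle point. How high is it? And what do we mean when we ask that: which kind of energy, and counted from where?

We need a convention before any figure goes on the board: what follows is electronic energy at ωB97M-V/def2-TZVP on geometries from B3LYP-D3(BJ)/def2-SVP in the gas phase wherever nothing else is named, with each barrier counted from the separated molecules. With that settled, the calculation finds a barrier of 7.2 kcal/mol in electronic energy above the separated molecules at ωB97M-V/def2-TZVP//B3LYP-D3(BJ)/def2-SVP in the gas phase.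

Now we turn to what the figure is made of. As a start, going from electronic energy to electronic energy with zero-point energy at B3LYP-D3(BJ)/def2-SVP in the gas phase moves the barrier, counted from the separated molecules, by 0.6 kcal/mol, which counts as about the same. The enthalpy of activation is the enthalpy of the transition state minus that of the starting point, that is, electronic energy plus zero-point and thermal terms on both sides. Here going from electronic energy to enthalpy at B3LYP-D3(BJ)/def2-SVP in the gas phase moves the barrier, counted from the separated molecules, by 0.4 kcal/mol, which counts as about the same. Then comes the free energy, where going from electronic energy to free energy (harmonic, 1 atm) at B3LYP-D3(BJ)/def2-SVP in the gas phase raises the barrier, counted from the separated molecules, by 13.8 kcal/mol. If we treat the low modes differently, going from electronic energy to free energy (low modes after Grimme, 1 atm) at B3LYP-D3(BJ)/def2-SVP in the gas phase raises the barrier, counted from the separated molecules, by 14.2 kcal/mol. What does the standard state do to the harmonic figure? On the board we write a barrier of 19.0 kcal/mol in free energy (harmonic, 1 M) above the separated molecules at ωB97M-V/def2-TZVP//B3LYP-D3(BJ)/def2-SVP in the gas phase.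

That leaves the second question on the board. From where else can we count? For this saddle point we get a barrier of 10.8 kcal/mol in electronic energy above the complex of the two partners at ωB97M-V/def2-TZVP//B3LYP-D3(BJ)/def2-SVP in the gas phase. In free energy the same zero yields a barrier of 13.5 kcal/mol in free energy (harmonic, 1 M) above the complex of the two partners at ωB97M-V/def2-TZVP//B3LYP-D3(BJ)/def2-SVP in the gas phase. How far apart do the two zeros lie on the geometry level itself? There, counted from the complex of the two partners the barrier in electronic energy at B3LYP-D3(BJ)/def2-SVP in the gas phase is 6.0 kcal/mol higher than counted from the separated molecules. The depth of the complex is no sharp number here: in a double-zeta basis close partners borrow each other's basis functions, and that lowers both the complex and the transition state by a few kcal/mol against the separated molecules.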